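The bonds to track in `COC(OC)[C@H](C)[c:1]1[n:9][s:6][c:5](=O)[o:8]1>>COC(OC)[C@H](C)[C:1]#[N+:9][S-:6].O=[C:5]=[O:8]` are C1-O8, S6-C5, C1-N9 and C5-O8. The step drawn here, read from left to right, is a loss of carbon dioxide from a 1,3,4-oxathiazol-2-one to a nitrile sulfide.

Notes for later, starting with the atoms. The reactant `COC(OC)[C@H](C)[c:1]1[n:9][s:6][c:5](=O)[o:8]1` is a single five-membered ring with one side chain. Going round the ring: C1, N9, S6, C5, O8, and back to C1. C1 carries the side chain. C5 carries the carbonyl oxygen, which lies outside the ring. N9, S6 and O8 have no substituents, only their ring neighbours.

Now the bonds. C1-O8 breaks, which takes the ring oxygen off the carbon holding the side chain. S6-C5 breaks, which takes the carbonyl carbon off the sulfur. Those two are the only bonds that break, and no new bond forms between atoms that start apart. The ring opens at two places and comes apart into two molecules.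

One molecule keeps C1, N9 and S6 with the side chain: the nitrile sulfide `COC(OC)[C@H](C)[C:1]#[N+:9][S-:6]`. It is an open chain, with N9 attached to C1 on one side and to S6 on the other, and S6 at the end with no further substituent. It is drawn with a formal plus charge on N9 and a formal minus charge on S6. The other molecule is carbon dioxide, `O=[C:5]=[O:8]`, made of C5, O8 and the carbonyl oxygen, which stays on C5.

Two bonds stay in place and change order. C1-N9 is a ring bond on the left of the arrow and a triple bond on the right. C5-O8 is a ring bond on the left and a double bond in carbon dioxide on the right. The reactant ring carries no formal charges, and neither does carbon dioxide.

Then the side chain on C1. The carbon attached to C1 is a stereocentre bearing one hydrogen, one methyl group and a dimethoxymethyl group, which is a carbon with two methoxy groups and a hydrogen. None of these bonds changes in the step, and the stereocentre is drawn the same on both sides of the arrow.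

Energies are electronic, at B3LYP-D3(BJ)/def2-SVP in the gas phase, counted from the minimum at the reactant end of the path; how far a bond has come means the share made of its change in Wiberg bond order between the path's two ends. The barrier comes to 31.0 kcal/mol, the reaction energy to +8.4 kcal/mol. At the saddle point C1-O8 measures 2.06 Å (bond order 0.25) and S6-C5 measures 2.17 Å (bond order 0.55). On the mean the two breaking bonds have come 62% of their way at the saddle point; the 44 steps of its class computed alike show a median of 62%, eight of ten between 61% and 63%: this step lies at that median. Of these steps the half with a reaction energy of +8.6 kcal/mol or under has its saddle points at a median of 62%, the other half at 62%: in this class the two halves do not part clearly; this step is of the less uphill half. Three classes computed alike, in the order of their median reaction energies, each with that median and with the median of how far the bonds have come at its saddle points: 158 steps of the kind a 1,3-dipolar cycloaddition of an azimine to an alkyne: -51.5 kcal/mol, 30%; 66 steps of the kind a transfer of two hydrogens from formic acid to a carbonyl group, drawn as one step: -17.7 kcal/mol, 42%; this step's own class, 44 steps: +8.6 kcal/mol, 62%. Over the steps of this step's class the bond in C1-O8's place is the further along at the saddle point in 100 of every 100, the one in S6-C5's place in 0; in 0 the two are level or no call can be made; in this step C1-O8 is the further along.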